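I start with what is drawn. The reactant is `CO[Si](OC)(OC)[C@H:3]([CH:7]=[CH2:1])[O:8][C:5]#[N:4]`. C3 is the busy carbon. It carries a silicon atom with three methoxy groups, it carries the vinyl group made of C7 and C1, and it carries the cyanate group through O8. Behind O8 sits C5, and C5 is triply bonded to N4. C1 is the free methylene end of the alkene.

The product is `CO[Si](OC)(OC)/[CH:3]=[CH:7]/[CH2:1][N:4]=[C:5]=[O:8]`. Now the nitrogen sits on C1 and the oxygen is terminal. I list the bonds. N4-C1 forms. O8-C3 breaks. C3-C7 rises to a double bond. C7-C1 drops to a single bond. Inside the three-atom unit the drawn triple bond becomes a double bond, and the oxygen end becomes a carbonyl-like double bond. I count the reacting atoms: C3, C7, C1, N4, C5, O8. At the transition state they form a ring of six atoms.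

What would one expect from the structures alone? The forecaster reasoned that the shift passes through a single cyclic transition state, and it expected no intermediate on the way. The forecaster judged the isocyanate to be the more stable isomer, so the energy release should pull the transition state toward the reactant side. The forecaster thought that the cyanate oxygen is a reasonable leaving group and that the allyl fragment could carry delocalised positive character. It reasoned that the nitrogen is a weak nucleophile, so the cleavage at C3 should run in front of the bond making at C1. For the barrier, the forecaster assumed that the silyl group on C3 would be no hindrance.

Now I walk the path. I need conventions before any number. For the energies, barriers are counted from the minimum at the reactant end of the path; unless something else is named they are given in electronic energy, in the gas phase, at B3LYP-D3(BJ)/def2-SVP. For the bonds, the bond orders are of Wiberg's kind, in the IAO basis.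

I look at the two ends of the ring near the top of the climb, the oxygen end at C3 and the nitrogen end at C1: at 25% of the stretch of the path in which the bonds change the electronic energy at B3LYP-D3(BJ)/def2-SVP in the gas phase is 10.4 kcal/mol above the minimum at the reactant end of the path, with N4-C1 at 2.64 Å (bond order 0.10), O8-C3 at 1.94 Å (0.44).

Where is the summit itself? In the calculation, the transition state lies at 31% of the stretch of the path in which the bonds change. On its position: the blind forecast that the transition state would be early holds: judged by how far the bond changes have come, the transition state is early.

How high is it? The path's own summit means a barrier in electronic energy above the minimum at the reactant end of the path at B3LYP-D3(BJ)/def2-SVP in the gas phase that comes to 10.5 kcal/mol. A second level on the same geometry yields a barrier in electronic energy above the minimum at the reactant end of the path at ωB97M-V/def2-TZVP//B3LYP-D3(BJ)/def2-SVP in the gas phase that comes to 15.4 kcal/mol. As for the height, the blind forecast of 22.0 kcal/mol for the barrier in electronic energy above the minimum at the reactant end of the path at B3LYP-D3(BJ)/def2-SVP in the gas phase lies 11.5 kcal/mol over the calculated value.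

Next I move to the far side of the summit. There I watch the same two contacts again, and I check where the energy stands relative to the start: at 75% of the stretch of the path in which the bonds change the electronic energy at B3LYP-D3(BJ)/def2-SVP in the gas phase is 4.0 kcal/mol below the minimum at the reactant end of the path, with N4-C1 at 1.84 Å (bond order 0.64), O8-C3 at 2.47 Å (0.06).

Which of the two bonds moves first? The blind forecast that O8-C3 would change before N4-C1 along the path holds: along the path N4-C1 lags behind O8-C3.

One question is left, the number of stages. The forecast that the path would run in one stage holds: the path runs in one stage.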